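The forecaster thought on first sight of `CC(C)=C(O)C[C-:9]=[NH2+:6]` that the reactant should behave as a singlet carbene with an amino group on the divalent carbon. It reasoned that C9 would carry a filled lone pair pointing outward, and that an empty orbital on C9 would be fed by the lone pair of N6. The forecaster pictured the second reactant, `[H][H]`, coming in side-on. It reasoned that the carbon lone pair would push into the antibonding orbital of Ha-Hb, while the electrons of that bond would flow into the empty orbital on C9.

What the drawn structures show for themselves is this. C9 sits between a methylene group and N6, with a formal negative charge on C9 and a formal positive charge on N6. In the product `CC(C)=C(O)C[CH2:9][NH2:6]` both charges are gone. C9-Ha forms, C9-Hb forms, and Ha-Hb breaks. The three reacting atoms make a ring of three at the transition state. The whole step is `CC(C)=C(O)C[C-:9]=[NH2+:6].[H][H]>>CC(C)=C(O)C[CH2:9][NH2:6]`.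

On the barrier, the forecaster argued that donation from the amino group should stabilise the reactant and would have to be given up in part as the new bonds to carbon form, which should push the barrier up. It reasoned that a single donor plus an ordinary alkyl chain would keep C9 reactive in both senses, so the barrier was expected to stay moderate. The enol and the alkene were expected to take no part. The forecaster judged that the step should be strongly downhill, since one bond between hydrogens and a lone pair would be traded for two bonds from carbon to hydrogen. The forecaster concluded that a strongly downhill step with a moderate barrier should have an early transition state. It pictured Ha-Hb as only a bit stretched, and it thought that Ha would sit closer to C9 than Hb in a lopsided arrangement.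

Now the calculation, geometry to begin with. The saddle point has C9-Ha at 1.20 Å and C9-Hb at 1.93 Å and Ha-Hb at 1.07 Å at the transition state. For what follows, charges are IAO charges and bond orders are Wiberg bond orders in the IAO basis, at B3LYP-D3(BJ)/def2-SVP on the data set's geometries. On how far each bond has come: C9-Ha stands at 69% of its change in bond order at the transition state, and C9-Hb stands at 49% of its change in bond order. For the bond between the hydrogens, Ha-Hb stands at 70% of its change in bond order. Over the set, the three forming and breaking bonds have made 63% of their change in bond order on average. The calculation also gives C9-N6 with a bond order of 1.42. The two hydrogens differ in charge, with 0.15 e on Ha and -0.23 e on Hb.

Next the energies, and a note to self on conventions: energies are given in electronic energy at B3LYP-D3/TZVP in the gas phase, unless something else is named, and a barrier is counted from the separate reactants, each as the data set optimised it on its own. The saddle point and the energies, at B3LYP-D3/TZVP, come from the RGD1 data set, which assigned the saddle point to this reaction with a trained classifier and reports no path followed from it at a DFT level; ours, on the data set's geometries, are the bond orders and charges, at B3LYP-D3(BJ)/def2-SVP. The calculation gives a barrier in electronic energy at B3LYP-D3/TZVP in the gas phase (above the separate reactants, each as the data set optimised it on its own) that comes to 20.6 kcal/mol. For the step as a whole it gives a reaction energy of -63.0 kcal/mol in electronic energy at B3LYP-D3/TZVP in the gas phase (between the molecules of the two sides, each as the data set optimised it on its own). The way back has a reverse barrier in electronic energy at B3LYP-D3/TZVP in the gas phase (above the product as the data set optimised it on its own) that comes to 83.6 kcal/mol.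

Verdicts, item by item. On the barrier: the blind forecast of 23.0 kcal/mol for the barrier in electronic energy at B3LYP-D3/TZVP in the gas phase (above the separate reactants, each as the data set optimised it on its own) was 2.4 kcal/mol too high. On the position of the saddle point: the blind forecast that the transition state would be early does not hold: the transition state is late. On the bond from carbon to Ha: the blind forecast of 1.55 Å for C9-Ha at the transition state was 0.35 Å too long. On the bond between the hydrogens: the forecast of 0.95 Å for Ha-Hb was 0.12 Å too short, which counts as a hit.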